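`CC(C)[C:2]1([S@@:6](C)=[O:3])CC[CH2:5]1`

Start with what sits at C2 and C5 in `CC(C)[C:2]1([S@@:6](C)=[O:3])CC[CH2:5]1>>CC(C)[C:2]1=[CH:5]CC1.C[S:6][OH:3]`. C2 is a ring carbon of a cyclobutane, and it carries an isopropyl group and a methylsulfinyl group, whose sulfur is S6 and whose oxygen is O3. C5 is the methylene carbon beside it in the ring, and H5 is one of its two hydrogens. As drawn, from left to right, this step is a sulfoxide syn elimination. Which bonds change, then? C2-S6 breaks, and S6 departs from the ring with its methyl group and O3. C5-H5 breaks too, and H5 goes to O3, where the new H5-O3 bond forms. C5-C2 rises to a double bond, and S6-O3 drops to a single bond. What do you have at the end? Two molecules. The hydrocarbon `CC(C)[C:2]1=[CH:5]CC1` is a cyclobutene, with the new double bond between C2, which bears the isopropyl group, and C5, which bears one hydrogen. The other molecule, `C[S:6][OH:3]`, is methanesulfenic acid, and its S6 bears the methyl group and a hydroxyl group made of O3 and the former H5. Counted from the reactant at its lowest located minimum: electronic energies, gas phase, geometries from B3LYP-D3(BJ)/def2-SVP throughout. The barrier of this step: 25.8 kcal/mol at B3LYP-D3(BJ)/def2-SVP; 38.0 kcal/mol at ωB97M-V/def2-TZVP; the move, +12.2 kcal/mol. Computed alike, 121 steps of its class show a median move of +12.1 kcal/mol; eight of ten are found in the span from +10.0 kcal/mol to +14.5 kcal/mol: this step lies inside that span. The barrier at ωB97M-V/def2-TZVP of a next step computed alike is estimated by its barrier at B3LYP-D3(BJ)/def2-SVP with the class's median added, give or take 2.4 kcal/mol: eight of ten or more of the counted steps lay inside. This step's own barriers, 25.8 kcal/mol at B3LYP-D3(BJ)/def2-SVP and 38.0 kcal/mol at ωB97M-V/def2-TZVP, differ by 12.2 kcal/mol; the class's median added gives a sum of 37.9 kcal/mol, 0.1 kcal/mol away: within the allowance. This step is one of the 121 steps counted.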